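`C[C:3](C)=[C:8]=O.C[C:9](C)=[C:1]=O`

Two methyl groups sit on C3 and two on C9, and beyond these each of the two carbons carries only its double bond to a neighbouring carbon. Those neighbours, C8 and C1, bear no methyl group and no hydrogen: each stands at the centre of a cumulated unit, doubly bonded to C3 or C9 on one side and to an oxygen on the other. The reaction as drawn is `C[C:3](C)=[C:8]=O.C[C:9](C)=[C:1]=O>>C[C:3]1(C)[C:8](=O)[C:9](C)(C)[C:1]1=O`. As drawn, from left to right, this step is a [2+2] cycloaddition of two ketenes to a cyclobutane-1,3-dione. The two reactants are one and the same compound, `CC(C)=C=O`, told apart by their labels: `C[C:3](C)=[C:8]=O` supplies C3 and C8, and `C[C:9](C)=[C:1]=O` supplies C9 and C1. Each brings to the step one carbon-carbon double bond that is to change and one carbon-oxygen double bond that stays as drawn. Two bonds form, and both run between the two molecules. C3-C1 forms between the methyl-bearing carbon of the first molecule and the central carbon of the second. C8-C9 forms between the central carbon of the first molecule and the methyl-bearing carbon of the second. The pairing is thus crosswise, head to tail. Within the molecules, C3-C8 drops to a single bond, and C9-C1 drops to a single bond. Neither oxygen takes part in a new bond. The product `C[C:3]1(C)[C:8](=O)[C:9](C)(C)[C:1]1=O` holds a new four-membered ring, in which C3 and C9, each still with its two methyl groups, alternate with the carbonyl carbons C8 and C1. The drawn structures give the start and the end of the step; they leave open in what sequence the two new bonds arise. Both barriers count from the separated molecules, at B3LYP-D3(BJ)/def2-SVP in the gas phase, with geometries and harmonic frequencies of that level; in this class two molecules meet at the saddle point. Added here is the change in zero-point energy, the energy that a molecule's vibrations keep even at absolute zero. 14.9 kcal/mol in electronic energy, 16.1 kcal/mol with zero-point energy: a correction of +1.2 kcal/mol. 99 reactions of the class are counted: their median correction is +1.2 kcal/mol, and four of five run from +0.7 kcal/mol to +1.7 kcal/mol. Among these reactions a correction of +1.2 kcal/mol brought the electronic barrier to the one with zero-point energy, within a margin of 0.5 kcal/mol, in at least four cases in five. Here: 16.1 kcal/mol by the sum, 16.1 kcal/mol by the calculation: 0.0 kcal/mol apart, inside the margin.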